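Look at the drawing with me, and look at what sits on the reacting atoms: `CC(=O)/[CH:9]=[N+:4](/C)[O-:2].C[Se][CH:6]=[CH2:3]>>C[Se][C@H:6]1[O:2][N:4](C)[C@H:9](C(C)=O)[CH2:3]1`. As drawn, from left to right, this step is a 1,3-dipolar cycloaddition of a nitrone to an alkene. What do you find at the nitrone's carbon, C9? It carries one hydrogen and an acetyl group, and a double bond joins it to N4. N4 bears a methyl group and a formal plus charge, and its other neighbour, O2, bears a formal minus charge. Now take the alkene, `[CH2:3]=[CH:6][Se]C`: C6 carries one hydrogen and a methylseleno group, with the selenium bonded directly to C6, and C3 is a methylene end. Which bonds must change? Two bonds form: C9-C3 and O2-C6. C9-N4 drops to a single bond, and C3-C6 drops to a single bond. What do you get? You get `C[Se][C@@H:6]1[CH2:3][C@@H:9](C(C)=O)[N:4](C)[O:2]1`, a ring of five atoms in the sequence C6, O2, N4, C9, C3, and N4 and O2 carry no formal charge there. In this drawing, C6 and C9 are stereocentres, each with its configuration given. Barriers are heights above the separated molecules; the structures are the gas-phase ones throughout, and a solvent model is laid on them in single-point calculations; barriers are told in electronic energy, at B3LYP-D3(BJ)/def2-SVP. This step's barrier stands at 7.8 kcal/mol in the gas phase and at 9.9 kcal/mol in a conductor-like polarizable continuum model of toluene; that makes a shift of +2.1 kcal/mol. Taking the 489 counted steps of the class together, the median shift of the barrier is +1.6 kcal/mol; eight of ten lie between +0.9 kcal/mol and +2.4 kcal/mol; this step, itself counted, lies within that span. Turning to a further step of this class, the estimate of the barrier in the conductor-like model of toluene is the value in the gas phase plus 1.6 kcal/mol, plus or minus 0.8 kcal/mol, the span's greatest distance from the median; the margin takes up the spread of the shift: how near a continuum model comes to a real solvent is another matter. Taking this step as the case, 7.8 kcal/mol plus 1.6 kcal/mol is 9.4 kcal/mol, while the conductor-like model of toluene gives 9.9 kcal/mol; the gap, 0.5 kcal/mol, lies inside the margin; without the 1.6 kcal/mol of the rule the gap is 2.1 kcal/mol.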